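`C[C:8](C)=[C:3](O)/[C:6](N)=[C:1](/C)N`

Four atoms: C1, C6, C3 and C8. They are the ring of the reacting atoms at the saddle point, and every bond that changes in this step lies inside it. I write the step down before anything else: `C[C:8](C)=[C:3](O)/[C:6](N)=[C:1](/C)N>>C[C:8]1(C)[C:3](O)=[C:6](N)[C:1]1(C)N`.

I read the left side. C8 carries two methyl groups and is double-bonded to C3, which bears the hydroxyl group. C3 is singly bonded to C6, which bears an amino group. C6 is double-bonded to C1, and C1 carries a methyl group and an amino group. Now the right side. C1-C8 forms, and that closes a ring of four carbons in the product. C3-C8 drops to a single bond. C6-C1 drops to a single bond. C3-C6 rises to a double bond. Each substituent stays on its carbon.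

The structures give me no energy. The saddle point and the minima on both sides were optimised at B3LYP-D3(BJ)/def2-SVP. Every other level in this text is a single point on those geometries. So my questions are plain. What does a change of level do to the barrier? How high is the barrier at each level? What becomes of the reaction energy?

One convention comes before any energy: the level is B3LYP-D3(BJ)/def2-SVP in the gas phase and the energies are given in electronic energy, unless something else is named; a barrier is counted from the minimum at the reactant end of the path.

I begin with the shifts, one single point at a time. The first keeps the basis set of the geometry's own level. In electronic energy in the gas phase, the change from B3LYP-D3(BJ)/def2-SVP to B3LYP/def2-SVP//B3LYP-D3(BJ)/def2-SVP raises the barrier, counted from the minimum at the reactant end of the path, by 1.4 kcal/mol. The second changes both the functional and the basis set. In electronic energy in the gas phase, the change from B3LYP-D3(BJ)/def2-SVP to ωB97M-V/def2-TZVP//B3LYP-D3(BJ)/def2-SVP raises the barrier, counted from the minimum at the reactant end of the path, by 2.3 kcal/mol.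

With the shifts settled, I want the barriers themselves. For this step the calculation gives a 43.9 kcal/mol barrier in electronic energy above the minimum at the reactant end of the path at B3LYP-D3(BJ)/def2-SVP in the gas phase. The first single point brings a 45.2 kcal/mol barrier in electronic energy above the minimum at the reactant end of the path at B3LYP/def2-SVP//B3LYP-D3(BJ)/def2-SVP in the gas phase. The second single point brings a 46.2 kcal/mol barrier in electronic energy above the minimum at the reactant end of the path at ωB97M-V/def2-TZVP//B3LYP-D3(BJ)/def2-SVP in the gas phase.

That leaves the two minima at the ends of the path. The ring of the product stands against the open chain of the reactant, and I ask what separates them. I note a 12.2 kcal/mol reaction energy in electronic energy between the minima at the two ends of the path at B3LYP-D3(BJ)/def2-SVP in the gas phase. In the same order of levels, next comes a 13.2 kcal/mol reaction energy in electronic energy between the minima at the two ends of the path at B3LYP/def2-SVP//B3LYP-D3(BJ)/def2-SVP in the gas phase. The last entry is a 7.9 kcal/mol reaction energy in electronic energy between the minima at the two ends of the path at ωB97M-V/def2-TZVP//B3LYP-D3(BJ)/def2-SVP in the gas phase.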